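How does the ring `CC(=O)OC1=CCN=N[C@@H]1C` come apart, and how high is the barrier on the way?

Take the groups one by one, with the labels in place: `CC(=O)O[C:1]1=[CH:8][CH2:3][N:5]=[N:4][C@@H:9]1C`. The ring has six atoms, four carbons and two nitrogens. C1 carries the acetoxy group through its single-bonded oxygen, and it is also one end of the ring's carbon-carbon double bond. The other end of that double bond is C8, which bears one hydrogen. Next to C8 stands C3, a methylene carbon with no substituent, and C3 is joined to N5. N5 is doubly bonded to N4. N4 is joined to C9, a stereocentre that bears a hydrogen and the methyl group. C9 closes the ring through its bond to C1, so the carbon with the acetoxy group stands right beside the carbon with the methyl group. Each nitrogen has one single bond to carbon, and those two single bonds are the ties between the nitrogen pair and the rest of the ring.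

Now the reaction as drawn: `CC(=O)O[C:1]1=[CH:8][CH2:3][N:5]=[N:4][C@@H:9]1C>>CC(=O)O/[C:1]([CH:8]=[CH2:3])=[CH:9]\C.[N:5]#[N:4]`. The products are the open-chain diene `C=C/C(=C/C)OC(C)=O` and dinitrogen `N#N`.

Count what must change. The bonds C3-N5 and C9-N4 break, and no new bond appears between atoms that were apart. The two nitrogens leave as one molecule, with N4-N5 going from a double bond to a triple bond. The four carbons C3, C8, C1 and C9 stay linked as a chain. C3-C8 rises to a double bond, C1-C9 rises to a double bond, and C8-C1 drops to a single bond. No bond to the acetoxy group or the methyl group is among those that change. C1 keeps the acetoxy group and C9 keeps the methyl group. In the diene C9 is a double-bond carbon, so its stereocentre is gone, and C3 is the methylene end of the chain.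

What remains is the height of the barrier.

Each number in a solvent rests on single points at the gas-phase geometries, in electronic energy at B3LYP-D3(BJ)/def2-SVP, and is set against the gas phase; the barrier is counted from the minimum at the reactant end of the path; up to 0.5 kcal/mol counts as about the same. The calculation finds a barrier of 8.4 kcal/mol in the gas phase. With the conductor-like model, acetonitrile raises the barrier by 1.4 kcal/mol; toluene raises it by 0.8 kcal/mol. With SMD, acetonitrile raises the barrier by 2.0 kcal/mol; toluene raises it by 1.2 kcal/mol. For acetonitrile SMD leaves the barrier 0.6 kcal/mol above the conductor-like model's, the larger of the two gaps between the models. The charges are IAO charges. The labelled atoms are the ring atoms as drawn, the carbons C1, C3, C8 and C9 and the nitrogens N4 and N5; at them C3-N5 and C9-N4 break, C3-C8 and C1-C9 rise to double bonds, N4-N5 goes from a double to a triple bond, and C8-C1 drops to a single bond. At the transition state the labelled atoms bear about as much charge, signs aside, as at the reactant end of the path. Of every 100 steps computed alike whose labelled atoms bear about as much charge, signs aside, at the transition state, acetonitrile in the conductor-like model lowers the barrier in 54, leaves it about the same in 33 and raises it in 13: this step is one of the 13 with the higher barrier; in SMD acetonitrile raises this step's barrier.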